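Start at the reactant end of the path, with every bond still as drawn, and take nothing on trust except the drawing: `C[O:6][C:9][CH2:1]OC(F)(F)F>>C[O:6]/[CH:9]=[CH:1]/OC(F)(F)F`. On the left, C9 has two bonds, one to O6 and one to C1, and it bears no hydrogen. O6 also carries a methyl group. C1 bears H1, one further hydrogen and an oxygen that carries the trifluoromethyl group. On the right, the former H1 stands on C9, C1 keeps its other hydrogen and its oxygen, and C1 and C9 share a double bond. The methyl group and the trifluoromethyl group are drawn alike on both sides. Compare the two sides atom by atom and the bookkeeping is plain: H1-C1 breaks, H1-C9 forms, and C1-C9 rises to a double bond. H1 is the one atom that changes its partner.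

The step drawn here, read from left to right, is a 1,2-shift of hydrogen in a singlet carbene.

A careful reader keeps two things apart. The drawing names the bonds that change, and it gives neither distances nor costs. Those have to come from the calculation, and each of its claims needs a yardstick.

For any claim on a bond, the bond orders are of Wiberg's kind, in the IAO basis and the charges are IAO charges. For any claim on height, what follows is electronic energy at B3LYP-D3(BJ)/def2-SVP in the gas phase, with each barrier counted from the minimum at the reactant end of the path, wherever nothing else is named.

Look hard at H1: how far is it from C9, and how far from C1? 6% into the stretch of the path in which the bonds change, the electronic energy at B3LYP-D3(BJ)/def2-SVP in the gas phase stands at 8.6 kcal/mol above the minimum at the reactant end of the path; H1-C9 is 1.82 Å long (bond order 0.07), H1-C1 is 1.13 Å long (0.84).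

The atoms to keep watching are H1, C1 and C9. What are the lengths of H1-C9 and H1-C1 once H1 lies between C1 and C9, and what is the energy there? 52% into that stretch the energy stands at 23.7 kcal/mol; H1-C9 is 1.35 Å long (bond order 0.41), H1-C1 is 1.31 Å long (0.49).

The point at 52% of that stretch is not the path's end: its energy stands 74.6 kcal/mol above the minimum at the product end of the path. The calculation gives a reaction energy of -50.9 kcal/mol at B3LYP-D3(BJ)/def2-SVP in the gas phase, in electronic energy, between the minima at the two ends of the path.

Where does the transition state lie? The transition state comes at 55% of the stretch of the path in which the bonds change. Judged by how far the bond changes have come at the transition state, 49% on average (under 40% early, over 60% late), the transition state is central; the per cent of the stretch says where it lies on the way, which is another measure. The path has a single stage.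

One claim remains to be tested, and it concerns the cost of moving H1 from C1 to C9. How high is the barrier? The optimised path carries a barrier of 23.9 kcal/mol at B3LYP-D3(BJ)/def2-SVP in the gas phase, in electronic energy, above the minimum at the reactant end of the path. Beside it stands a barrier of 25.4 kcal/mol at ωB97M-V/def2-TZVP//B3LYP-D3(BJ)/def2-SVP in the gas phase, in electronic energy, above the minimum at the reactant end of the path.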